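Which bonds change in the step `O=[S@:2]1[CH2:4][C:6](c2cccc(C(F)(F)F)c2)=[CH:8][CH2:7][O:1]1>>O=[S:2]=[O:1].FC(F)(F)c1cccc([C:6](=[CH2:4])[CH:8]=[CH2:7])c1`, and what barrier does the calculation assign to it? C6 of the reactant bears a phenyl ring with a trifluoromethyl group meta to the point of attachment, and the carbon-carbon double bond of the reactant joins C6 to C8, which bears one hydrogen. Next to these two carbons stand two methylene carbons: C4 on C6 and C7 on C8. C4 is bonded to S2 and C7 to O1, and S2 and O1 are bonded to each other, in a drawn ring of six atoms that runs S2, C4, C6, C8, C7, O1. S2 also carries an exocyclic oxygen, which stays double-bonded to it throughout the step, and S2 is drawn as a stereocentre. The aryl group, the exocyclic oxygen and the hydrogen on C8 all stay where they are drawn. The step drawn here, read from left to right, is a retro-hetero-Diels-Alder loss of sulfur dioxide from a sultine to a diene. Two bonds break, C4-S2 and C7-O1, and both belong to the ring, which therefore opens at two places and gives two separate molecules. No new sigma bond appears anywhere in the step. On the sulfur side, O1-S2 rises to a double bond, and S2 now bears two doubly bonded oxygens as `O=S=O`. On the carbon side, C4-C6 rises to a double bond, C8-C7 rises to a double bond, and C6-C8 drops to a single bond. The new molecule `[CH2:7]=[CH:8][C:6](=[CH2:4])c1cccc(C(F)(F)F)c1` therefore has C4 and C7 as its two methylene ends, with the aryl group on C6, an inner carbon of the diene. Counted from the reactant at its lowest located minimum: electronic energies, gas phase, geometries from B3LYP-D3(BJ)/def2-SVP throughout. Between B3LYP-D3(BJ)/def2-SVP and B3LYP-D3(BJ)/def2-TZVP this step's barrier moves by -4.7 kcal/mol: from 18.9 kcal/mol to 14.2 kcal/mol. In its class, 82 steps computed alike, the same change comes to -4.6 kcal/mol in the median and to between -5.3 kcal/mol and -3.2 kcal/mol in eight of ten: this step lies inside that span. Add the class's median to a barrier at B3LYP-D3(BJ)/def2-SVP: in eight of ten or more of these steps the sum lay within 1.4 kcal/mol of the barrier at B3LYP-D3(BJ)/def2-TZVP; on a next step of the class allow for as much. This step's own sum, 14.3 kcal/mol, misses its barrier at B3LYP-D3(BJ)/def2-TZVP by 0.1 kcal/mol: within the allowance; taken as it is, the barrier at B3LYP-D3(BJ)/def2-SVP misses that at B3LYP-D3(BJ)/def2-TZVP by 4.7 kcal/mol; this step is itself among the 82 steps counted.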